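The bonds to make and break can be read off `C[C:2](C)=[CH:8][CH2:6][O:4][S@:9](=O)C1CC1>>C[C:2](C)([CH:8]=[CH2:6])[S@@:9](=O)(C1CC1)=[O:4]`: C2-S9 forms and C6-O4 breaks. As drawn, from left to right, this step is a [2,3] rearrangement of an allyl sulfinate to an allyl sulfone. In the sulfinate, O4 bridges the methylene carbon C6 and the sulfur S9. C6 is joined to C8, which carries one hydrogen and has a double bond to C2. C2 is the other end of the allyl unit and carries two methyl groups. S9 carries, besides O4, a second oxygen by a double bond and a cyclopropyl group, a ring of three carbons. On the way to the sulfone, C2-C8 drops to a single bond, C8-C6 rises to a double bond and O4-S9 rises to a double bond. At the saddle point, the reacting atoms C2, C8, C6, O4 and S9 form a ring of five atoms. In the sulfone, C2 bears no hydrogen: its four neighbours are the two methyl groups, C8 and S9. C8 and the methylene carbon C6 make up a vinyl group. S9 has three neighbours in the sulfinate and four in the sulfone, where O4 and the second oxygen are both doubly bonded to it. A barrier is counted from the reactant at its lowest located minimum; the structures are the gas-phase ones throughout, and a solvent model is laid on them in single-point calculations; the barriers told here are electronic energies, all at B3LYP-D3(BJ)/def2-SVP. This step's barrier is 32.1 kcal/mol in the gas phase and 29.2 kcal/mol in a conductor-like polarizable continuum model of acetonitrile: a change of -2.9 kcal/mol. Looking at all 96 counted steps of this class, the same change of medium shifts the barrier by -3.2 kcal/mol in the median, and by -4.4 kcal/mol to -2.5 kcal/mol in eight of ten; this step is one of the counted; it lies within that span. Where a further step of this class comes in, its barrier in the gas phase less 3.2 kcal/mol stands for the one in the conductor-like model of acetonitrile, in most cases within 1.2 kcal/mol, the span's greatest distance from the median; the margin takes up the spread of the shift: how near a continuum model comes to a real solvent is another matter. Worked through for this step, 32.1 kcal/mol less 3.2 kcal/mol equals 28.9 kcal/mol, while the conductor-like model of acetonitrile gives 29.2 kcal/mol, and that leaves 0.3 kcal/mol, inside the margin; with nothing taken off the gap would be 2.9 kcal/mol.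

How often such an estimate holds was counted on some computed cases of the class; for further cases it may hold less often.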